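The 2-chlorophenyl member: `O=[c:2]1[o:4][c:6](-c2ccccc2Cl)[n:1][s:8]1>>O=[C:2]=[O:4].Clc1ccccc1[C:6]#[N+:1][S-:8]`. The cyclopropyl member: `O=[c:2]1[o:4][c:6](C2CC2)[n:1][s:8]1>>O=[C:2]=[O:4].C1CC1[C:6]#[N+:1][S-:8]`. The pair shown is made of two reactions of a single class: from left to right as drawn, a loss of carbon dioxide from a 1,3,4-oxathiazol-2-one to a nitrile sulfide each time.

Both members have the same kind of ring on the left-hand side: five atoms, two of them carbon, the others oxygen, nitrogen and sulfur, plus an oxygen double-bonded to one ring carbon. On the right-hand side each member has two separate molecules, carbon dioxide and an open-chain nitrile sulfide. By the labels, C2 carries the outer oxygen and is bonded to O4 and S8, C6 is bonded to O4 and N1, and N1 is bonded to S8. In both members C6-O4 breaks and S8-C2 breaks. C2 and O4 then stand in carbon dioxide, where C2-O4 is a double bond. C6, N1 and S8 stand in a chain, where C6-N1 is a triple bond, N1 carries a positive formal charge and S8 a negative one. The one group that changes is the group on C6: 2-chlorophenyl in the 2-chlorophenyl member, cyclopropyl in the cyclopropyl member. On the left-hand side it stands directly on C6, a ring atom whose bonds change. On the right-hand side it stands on C6 again, at the carbon end of the chain, and carbon dioxide carries none of it. The chlorine of the 2-chlorophenyl group stands on the ring carbon next to the one bonded to C6.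

Two reaction energies within 1.0 kcal/mol of each other are too close to call; otherwise the more negative one is named as the lower; in the solvent model no structure is relaxed again: reactants and products stand as optimised in the gas phase; for both members the reaction energy is taken between the separate, relaxed molecules of the two sides, right-hand side less left-hand side; the level B3LYP-D3(BJ)/def2-SVP and electronic energy are common to the four reaction energies. The 2-chlorophenyl member has a reaction energy of 10.4 kcal/mol in the gas phase, the cyclopropyl member one of 16.2 kcal/mol; the 2-chlorophenyl member's reaction energy is the lower of the two, by 5.8 kcal/mol. In a conductor-like polarizable continuum model of acetonitrile the reaction energy of the 2-chlorophenyl member is 8.6 kcal/mol and that of the cyclopropyl member 12.7 kcal/mol; the difference comes to 4.1 kcal/mol, and the lower value belongs to the 2-chlorophenyl member. The difference, the cyclopropyl member's reaction energy less the 2-chlorophenyl member's, is what a formal exchange would cost or give: the cyclopropyl member's reaction forwards together with the 2-chlorophenyl member's backwards. The step from the gas phase to the conductor-like model of acetonitrile changes the reaction energy of the 2-chlorophenyl member by -1.8 kcal/mol and that of the cyclopropyl member by -3.5 kcal/mol: the difference goes from +5.8 kcal/mol to +4.1 kcal/mol, a change of 1.7 kcal/mol. From 157 reactions of this class 189 pairs were formed and counted: signs aside, the median is 2.4 kcal/mol for a reaction energy's shift and 0.3 kcal/mol for a difference's change, and 0.8 kcal/mol bounds the change in eight pairs out of ten; of 50 pairs with a lower member in the gas phase, that member is still the lower in the conductor-like model of acetonitrile in 33, the other one in none, and the call is too close in 17; that count includes this pair. If the pair is a new one of this class, the difference in the gas phase serves as the estimate in the conductor-like model of acetonitrile, to within 0.8 kcal/mol eight times out of ten; the ranking is kept in 33 of 50 ranked pairs; single reaction energies are shifted at least twice as much, 2.4 kcal/mol against 0.3 kcal/mol in the median; the counts compare one setting with the other and give no verdict on the continuum model. In this pair the difference changes by 1.7 kcal/mol, outside the rule's 0.8 kcal/mol; and the 2-chlorophenyl member keeps the lower reaction energy from the gas phase to the conductor-like model of acetonitrile.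

How often such an estimate holds was counted on some computed cases of the class; for further cases it may hold less often.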